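`O/[CH:5]=[CH:2]\O.C/[N:7]=[CH:4]/N`

Which groups sit on the reacting atoms? C2 and C5 are the two carbons of a double bond, and each bears one hydroxyl group and one hydrogen, the hydroxyl groups drawn cis. C4 and N7 are the two ends of a carbon-nitrogen double bond: C4 bears an amino group and one hydrogen, N7 a methyl group. Drawn in full, the reaction is `O/[CH:5]=[CH:2]\O.C/[N:7]=[CH:4]/N>>C[N:7]1[C@H:2](O)[C@H:5](O)[C@H:4]1N`.

Sorted by what happens to the bonds, this step stands with steps that start from two molecules, from a public data set, recomputed at one level, in which likewise a carbon-carbon bond forms, a carbon-nitrogen bond forms, a carbon-carbon double bond becomes a single bond and a carbon-nitrogen double bond becomes a single bond. The class takes in which changing bonds share an atom and leaves out all else in a structure; in size the members go up to 10 non-hydrogen atoms.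

What are the two molecules? The first is an enediol, two carbons and two oxygens in all. The second is an amidine: the amino nitrogen and N7 both stand on C4. The two molecules hold eight non-hydrogen atoms between them, and neither contains a ring.

Which bonds change? C4-C5 forms, joining the amidine carbon to one enediol carbon, and N7-C2 forms, joining the imine nitrogen to the other. In the same step C2-C5 drops to a single bond and C4-N7 drops to a single bond. At the saddle point the reacting atoms form a ring of four atoms.

What is new in the product? It is an azetidine, with a four-membered ring running N7, C2, C5, C4. On this ring N7 carries the methyl group, C2 and C5 one hydroxyl group each, and C4 the amino group.

The two barriers told here count from the separated molecules; in this class two molecules meet at the saddle point; all at B3LYP-D3(BJ)/def2-SVP, geometries and harmonic frequencies too, as ideal gases at 298.15 K and 1 atm each. To the electronic barrier are added the changes in zero-point energy and thermal enthalpy and the entropy term, which is minus the temperature times the change in entropy. This step's barrier: 59.1 kcal/mol in electronic energy, 71.3 kcal/mol in free energy; the correction is +12.2 kcal/mol. +12.8 kcal/mol is the entropy term by itself: where two molecules moved and turned freely, one unit does so at the saddle point, and the rest has become vibration. +13.4 kcal/mol is the median correction over 82 of the class's steps, and +12.1 kcal/mol to +14.4 kcal/mol holds four in five of them; the step told here lies inside that range. Adding 13.4 kcal/mol to the electronic barrier of each of these steps gave the one in free energy to within 1.3 kcal/mol in at least four cases in five: the margin to keep. The rule's answer for this step is 72.5 kcal/mol, the calculated barrier 71.3 kcal/mol; they part by 1.2 kcal/mol: inside the margin.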